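`COc1cccc(-c2ccc[n:5]c2)c1.[CH2:6]1[O:7][O:4]1`

Start with what stands on the reacting atoms as drawn. N5 is the ring nitrogen of a pyridine: it is bonded to two ring carbons, each bearing one hydrogen, and it carries no substituent and no formal charge. One of those two carbons is bonded in turn to the ring carbon that holds the aryl group. That aryl group is a benzene ring with a methoxy group meta to the link between the rings. On the other molecule, O7 is bonded to O4 and to C6, O4 is also bonded to C6, and C6 bears two hydrogens and nothing else. The two molecules are `COc1cccc(-c2cccnc2)c1` and the dioxirane `C1OO1`, a three-membered ring of one carbon and two oxygens. The reaction as drawn, with labels: `COc1cccc(-c2ccc[n:5]c2)c1.[CH2:6]1[O:7][O:4]1>>COc1cccc(-c2ccc[n+:5]([O-:7])c2)c1.[CH2:6]=[O:4]`. The step drawn here, read from left to right, is an oxidation of a pyridine at nitrogen to its N-oxide by a dioxirane. O7 is the atom that changes partners. N5-O7 forms, a new bond from the ring nitrogen to that oxygen. O7-O4 breaks, and O7-C6 breaks too, which opens the three-membered ring and takes O7 out of it. O4-C6 rises to a double bond. What is new in the products: N5 now bears O7 and a formal positive charge, O7 bears a formal negative charge, and C6 and O4 make up formaldehyde, `C=O`. Harmonic frequencies, geometries and energies all come from B3LYP-D3(BJ)/def2-SVP; ideal gases, 1 atm each, 298.15 K; both barriers are heights above the separated molecules; throughout this class two molecules meet at the saddle point. To reach a free energy of activation the electronic barrier is corrected for zero-point energy, for thermal enthalpy and, through minus the temperature times its change, for entropy. This step's barrier is 9.4 kcal/mol in electronic energy and 19.6 kcal/mol in free energy: a correction of +10.2 kcal/mol. The entropy term alone comes to +10.3 kcal/mol: at the saddle point two molecules move as one unit, and free motion has turned into vibration. +11.9 kcal/mol is the median correction over 33 of the class's steps, and +9.9 kcal/mol to +12.5 kcal/mol holds four in five of them; the step told here lies inside that range. On a further step of the class add 11.9 kcal/mol to the electronic barrier and keep a margin of 2.0 kcal/mol: that held in at least four of five counted steps. This step's own sum, 21.3 kcal/mol, misses the computed 19.6 kcal/mol by 1.7 kcal/mol: inside the margin.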